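A forecaster working blind had the two structures, the list of bonds that change, the level of theory and the medium to go on; it saw no number of the calculation. The reaction as drawn is `C=C[CH:7]=[CH2:4].N[C:2](=O)[CH3:9]>>C=C[CH:7]([C:2](N)=O)[CH2:4][CH3:9]`. Partner A is `[CH3:9][C:2](N)=O`, which bears C2 and C9, and partner B is `C=C[CH:7]=[CH2:4]`, which bears C4 and C7. In partner A the carbonyl carbon C2 carries an amino group, an oxygen and the methyl carbon C9. In partner B the terminal double bond joins the end carbon C4 to C7, and C7 carries the vinyl group. Two bonds form, C9-C4 and C2-C7, and C9-C2 breaks: the methyl group passes from C2 to C4, and C2 attaches to C7. Each new bond joins an atom of partner A to an atom of partner B. C7-C4 drops to a single bond. In the product, C7 bears the vinyl group, the amide carbon C2 and an ethyl group made of C4 and C9. The reacting atoms C2, C9, C4 and C7 form a ring of four atoms at the transition state.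

The forecaster reasoned that this single motion would be costly. It expected a strong carbon-carbon single bond to be largely broken while the two new bonds were only partly made. The forecaster pictured the migrating methyl in a three-center arrangement with poor orbital overlap. Some relief should come from the amino and oxo groups on C2, which were expected to delocalize charge as the methyl left. The vinyl group on C7 should help as well. The forecaster judged the driving force to be limited, since one sigma bond and one pi bond would be traded for two sigma bonds. The forecaster reasoned from these costs and reliefs to a single figure for the barrier. The forecaster pictured the methyl about equidistant from its old and new partners. C9-C4 should then be a stretched partial bond. C2-C7 should be similarly partial and somewhat shorter, because the carbonyl carbon was expected to be the more electrophilic center attracting the alkene. The forecaster concluded that balanced making and breaking would give a central transition state.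

The calculation locates a transition state with a single imaginary frequency of 998i cm-1, and the path has a single stage. The new bond to the methyl carbon comes up for inspection now, and the optimised structure has C9-C4 measuring 2.17 Å at the transition state. The forecast of 2.20 Å for C9-C4 is 0.03 Å longer than the calculated value and counts as a hit. The path closes with C9-C4 measuring 1.53 Å at the product end of the path. The other new bond enters next, and the computed structure has C2-C7 measuring 1.92 Å at the transition state. The forecast of 2.15 Å for C2-C7 is 0.23 Å longer than the calculated value. The same path closes with C2-C7 measuring 1.55 Å at the product end of the path. The bond that breaks starts with C9-C2 measuring 1.52 Å at the reactant end of the path and reaches C9-C2 measuring 2.08 Å at the transition state. C9-C2 at the transition state, 2.08 Å, is longer than C2-C7, 1.92 Å. C2-C7 makes up 47% of the stretching of the three forming and breaking bonds in the imaginary mode, C9-C2 makes up 37% of the stretching of the three forming and breaking bonds in the imaginary mode, and C9-C4 makes up 16% of the stretching of the three forming and breaking bonds in the imaginary mode.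

By bond order is meant the Wiberg bond order in the IAO basis, by charge the IAO charge, at B3LYP-D3(BJ)/def2-SVP. The two new bonds show a bond order of 0.38 for C9-C4 at the transition state and a bond order of 0.43 for C2-C7. The bond that breaks retains a bond order of 0.37 for C9-C2, and the old double bond stands at a bond order of 1.22 for C7-C4. C9-C4 has made 37% of its change in bond order, and C2-C7 has made 47% of its change in bond order. C9-C2 has made 62% of its change in bond order. At the transition state, C9-C2 is further along than C9-C4. The three forming and breaking bonds have made 49% of their change in bond order on average at the transition state, with a synchronicity of 0.86 at the transition state. The blind forecast that the transition state would be central holds: this is a central transition state.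

The frontier orbitals of the separated partners come next. Partner A has the HOMO of partner A at -6.8 eV at B3LYP-D3(BJ)/def2-SVP and the LUMO of partner A at 0.8 eV at B3LYP-D3(BJ)/def2-SVP. Partner B has the HOMO of partner B at -6.5 eV at B3LYP-D3(BJ)/def2-SVP and the LUMO of partner B at -0.9 eV at B3LYP-D3(BJ)/def2-SVP. The gap from the HOMO of partner A to the LUMO of partner B at B3LYP-D3(BJ)/def2-SVP, 5.8 eV, is smaller than the gap from the HOMO of partner B to the LUMO of partner A at B3LYP-D3(BJ)/def2-SVP, 7.3 eV. At the saddle point, partner A has taken up 0.05 e of charge at the transition state, and partner B has given up 0.05 e of charge at the transition state.

The energy of the climb remains to be settled, beginning with what each partner pays. Unless something else is named, an energy here is an electronic energy at M06-2X/def2-TZVP on geometries from B3LYP-D3(BJ)/def2-SVP in the gas phase, and a barrier is counted from the separated molecules. The electronic distortion energy of partner B at B3LYP-D3(BJ)/def2-SVP in the gas phase, 9.9 kcal/mol, is smaller than that of partner A, 71.8 kcal/mol. The 71.8 kcal/mol of electronic energy to distort partner A, the 9.9 kcal/mol of electronic energy to distort partner B and the electronic interaction energy of 10.3 kcal/mol between them add up to the barrier of 92.0 kcal/mol in electronic energy above the separated molecules at B3LYP-D3(BJ)/def2-SVP in the gas phase. On the climb itself, the calculation gives a barrier of 95.1 kcal/mol in electronic energy above the separated molecules at M06-2X/def2-TZVP//B3LYP-D3(BJ)/def2-SVP in the gas phase. The blind forecast of 80.0 kcal/mol for the barrier in electronic energy above the separated molecules at M06-2X/def2-TZVP//B3LYP-D3(BJ)/def2-SVP in the gas phase lies 15.1 kcal/mol under the calculated value.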